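In `[N-:8]=[N+:6]=[O:4].C[C:5](C)=[CH:3][N+](=O)[O-]>>C[C:5]1(C)[N:8]=[N:6][O:4][C@@H:3]1[N+](=O)[O-]` two bonds have to be made, O4-C3 and N8-C5, and none has to be broken. As drawn, from left to right, this step is a 1,3-dipolar cycloaddition of nitrous oxide to an alkene. Nitrous oxide is an open chain of three atoms, with N6 in the middle, joined to N8 at one end and to O4 at the other by double bonds. As drawn, N8 carries a formal negative charge, N6 carries a formal positive charge, and O4 is neutral. The alkene has its double bond between C3 and C5. C3 bears a hydrogen and the nitro group, and C5 bears two methyl groups. O4-N6 drops to a single bond, and C3-C5 drops to a single bond. The product contains a new five-membered ring of C3, O4, N6, N8 and C5, in which N6 and N8 have lost their formal charges. C3 now bears O4 beside its hydrogen and nitro group, and is drawn as a stereocentre of one configuration, while C5 bears N8 beside its two methyl groups. Both barriers are electronic energies in the gas phase, counted from the separated molecules, on geometries from B3LYP-D3(BJ)/def2-SVP. The barrier of this step: 36.8 kcal/mol at M06-2X/def2-TZVP; 33.5 kcal/mol at ωB97M-V/def2-TZVP; the move, -3.3 kcal/mol. The median move among 284 steps of its class computed alike is -2.9 kcal/mol; between -3.3 kcal/mol and -2.6 kcal/mol fall eight of ten moves: this step lies at the lower edge of that span. With the median of the class added, the barrier at M06-2X/def2-TZVP met the one at ωB97M-V/def2-TZVP within 0.4 kcal/mol in eight of ten or more of the counted steps; the same sum and allowance serve for a next step computed alike. Left as it stands, this step's 36.8 kcal/mol at M06-2X/def2-TZVP lies 3.3 kcal/mol from its barrier at ωB97M-V/def2-TZVP; once the median is added the distance is 0.4 kcal/mol (the sum: 33.9 kcal/mol): within the allowance. The 284 steps counted include this step.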